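Five atoms make up the ring in which the bonds change at the saddle point of `Br[C:5]#[N+:7][O-:9].C/[CH:2]=[CH:1]/c1cccc(Cl)c1>>C[C@@H:2]1[O:9][N:7]=[C:5](Br)[C@H:1]1c1cccc(Cl)c1`: C5, N7, O9, C2 and C1. As drawn, from left to right, this step is a 1,3-dipolar cycloaddition of a nitrile oxide to an alkene. Read off the structures, C5 carries the bromine and is joined to N7, which carries O9. On the other partner, C1 carries the aryl ring with its chlorine and C2 carries the methyl group. Two bonds form, C5-C1 and O9-C2, while C1-C2 drops to a single bond and C5-N7 drops from a triple to a double bond.

What has to be known before a barrier for this step means anything? First, where the geometries come from: the saddle point and the minima on both sides were optimised at B3LYP-D3(BJ)/def2-SVP, and every other level named here is a single point on those geometries. Two questions stay open. How high is the barrier at each level, and how far does each value lie from the value at the level of the geometry?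

Energies are given in electronic energy at B3LYP-D3(BJ)/def2-SVP in the gas phase and a barrier is counted from the separated molecules, unless something else is named. The climb to the saddle point comes out as a barrier that comes to 4.3 kcal/mol above the separated molecules, in electronic energy at B3LYP-D3(BJ)/def2-SVP in the gas phase. Between the two ends of the step the calculation places a -49.3 kcal/mol reaction energy between the separate, relaxed molecules of the two sides, in electronic energy at B3LYP-D3(BJ)/def2-SVP in the gas phase.

What does PBE0-D3(BJ)/def2-SVP make of this saddle point? A single point there yields a barrier that comes to 5.2 kcal/mol above the separated molecules, in electronic energy at PBE0-D3(BJ)/def2-SVP//B3LYP-D3(BJ)/def2-SVP in the gas phase. For the whole step it has a -55.4 kcal/mol reaction energy between the separate, relaxed molecules of the two sides, in electronic energy at PBE0-D3(BJ)/def2-SVP//B3LYP-D3(BJ)/def2-SVP in the gas phase. The size of the shift still has to be stated: in electronic energy in the gas phase, the change from B3LYP-D3(BJ)/def2-SVP to PBE0-D3(BJ)/def2-SVP//B3LYP-D3(BJ)/def2-SVP moves the barrier, counted from the separated molecules, by 0.9 kcal/mol: the two values count as about the same.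

And ωB97X-D/def2-SVP, on the same basis set? Its single point brings a barrier that comes to 8.8 kcal/mol above the separated molecules, in electronic energy at ωB97X-D/def2-SVP//B3LYP-D3(BJ)/def2-SVP in the gas phase. The step as a whole stands at a -55.7 kcal/mol reaction energy between the separate, relaxed molecules of the two sides, in electronic energy at ωB97X-D/def2-SVP//B3LYP-D3(BJ)/def2-SVP in the gas phase. Measured against the starting value, in electronic energy in the gas phase, the change from B3LYP-D3(BJ)/def2-SVP to ωB97X-D/def2-SVP//B3LYP-D3(BJ)/def2-SVP raises the barrier, counted from the separated molecules, by 4.5 kcal/mol.

Two levels built on M06-2X come next, one basis set after the other. With M06-2X/6-31G(d) the step has a barrier that comes to 8.1 kcal/mol above the separated molecules, in electronic energy at M06-2X/6-31G(d)//B3LYP-D3(BJ)/def2-SVP in the gas phase. Its two ends are separated by a -61.3 kcal/mol reaction energy between the separate, relaxed molecules of the two sides, in electronic energy at M06-2X/6-31G(d)//B3LYP-D3(BJ)/def2-SVP in the gas phase. As for the shift, in electronic energy in the gas phase, the change from B3LYP-D3(BJ)/def2-SVP to M06-2X/6-31G(d)//B3LYP-D3(BJ)/def2-SVP raises the barrier, counted from the separated molecules, by 3.8 kcal/mol.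

With M06-2X/def2-TZVP the saddle point carries a barrier that comes to 12.4 kcal/mol above the separated molecules, in electronic energy at M06-2X/def2-TZVP//B3LYP-D3(BJ)/def2-SVP in the gas phase. The whole step comes with a -52.9 kcal/mol reaction energy between the separate, relaxed molecules of the two sides, in electronic energy at M06-2X/def2-TZVP//B3LYP-D3(BJ)/def2-SVP in the gas phase. Here again the shift needs its number: in electronic energy in the gas phase, the change from B3LYP-D3(BJ)/def2-SVP to M06-2X/def2-TZVP//B3LYP-D3(BJ)/def2-SVP raises the barrier, counted from the separated molecules, by 8.1 kcal/mol.

One level remains, ωB97M-V/def2-TZVP. Its single point yields a barrier that comes to 8.8 kcal/mol above the separated molecules, in electronic energy at ωB97M-V/def2-TZVP//B3LYP-D3(BJ)/def2-SVP in the gas phase. Across the step it has a -57.7 kcal/mol reaction energy between the separate, relaxed molecules of the two sides, in electronic energy at ωB97M-V/def2-TZVP//B3LYP-D3(BJ)/def2-SVP in the gas phase. The last shift to ask for is this one: in electronic energy in the gas phase, the change from B3LYP-D3(BJ)/def2-SVP to ωB97M-V/def2-TZVP//B3LYP-D3(BJ)/def2-SVP raises the barrier, counted from the separated molecules, by 4.5 kcal/mol.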